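A: Start with the drawn structures: `C[C:8](/[CH:2]=[CH:5]/C1OCCO1)=[N+:1]=[N-:3]>>C[C:8]1=[CH:2][C@@H:5](C2OCCO2)[N:3]=[N:1]1`. C8 carries a methyl group and the diazo unit, with N1 bonded to it and N3 at the end. N1 has the formal positive charge and N3 the formal negative charge. C2 and C5 are the two alkene carbons, and C5 bears a dioxolane ring.

B: Which bonds must change?

A: The chain runs C5, C2, C8, N1, N3, so joining its ends closes a ring. C5-N3 forms. C2-C8 rises to a double bond, and C5-C2 and N1-C8 each drop to a single bond. The product holds a five-membered ring with two neighbouring nitrogens, and the methyl group and the dioxolane ring stay on their carbons.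

B: What do we call the step?

A: The step drawn here, read from left to right, is a 1,5-electrocyclisation of a vinyldiazo compound to a 3H-pyrazole.

B: How high is the barrier, then? From which point is it counted, and does the number move with that point? And what happens to it at other levels on the same geometries?

A: What follows is electronic energy at ωB97M-V/def2-TZVP on geometries from B3LYP-D3(BJ)/def2-SVP in the gas phase, with each barrier counted from the reactant at its lowest located minimum, wherever nothing else is named. The step meets a 25.1 kcal/mol barrier at ωB97M-V/def2-TZVP//B3LYP-D3(BJ)/def2-SVP in the gas phase, in electronic energy, above the reactant at its lowest located minimum.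

B: And counted from the minimum at the reactant end of the path?

A: The calculation then has a 23.6 kcal/mol barrier at ωB97M-V/def2-TZVP//B3LYP-D3(BJ)/def2-SVP in the gas phase, in electronic energy, above the minimum at the reactant end of the path.

B: Now the other levels, side by side.

A: The barrier in electronic energy above the reactant at its lowest located minimum in the gas phase, always with the saddle point and the minima on both sides as optimised at B3LYP-D3(BJ)/def2-SVP, comes to 25.5 kcal/mol at B3LYP-D3(BJ)/def2-SVP, 25.4 kcal/mol at B3LYP-D3(BJ)/def2-TZVP, 25.1 kcal/mol at PBE0-D3(BJ)/def2-TZVP, 27.0 kcal/mol at ωB97X-D/def2-TZVP and 25.1 kcal/mol at ωB97M-V/def2-TZVP.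

B: How does each one stand against the level of the geometries?

A: Take the shifts one at a time. Set against B3LYP-D3(BJ)/def2-SVP, B3LYP-D3(BJ)/def2-TZVP//B3LYP-D3(BJ)/def2-SVP moves the barrier, counted from the reactant at its lowest located minimum, by 0.1 kcal/mol: the two values count as about the same; both barriers are in electronic energy in the gas phase. Then, set against B3LYP-D3(BJ)/def2-SVP, PBE0-D3(BJ)/def2-TZVP//B3LYP-D3(BJ)/def2-SVP moves the barrier, counted from the reactant at its lowest located minimum, by 0.4 kcal/mol: the two values count as about the same; both barriers are in electronic energy in the gas phase. Finally, set against B3LYP-D3(BJ)/def2-SVP, ωB97X-D/def2-TZVP//B3LYP-D3(BJ)/def2-SVP raises the barrier, counted from the reactant at its lowest located minimum, by 1.5 kcal/mol; both barriers are in electronic energy in the gas phase.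

B: And where does the step lead?

A: The step ends with a -17.1 kcal/mol reaction energy at ωB97M-V/def2-TZVP//B3LYP-D3(BJ)/def2-SVP in the gas phase, in electronic energy, between the minima at the two ends of the path.

B: It also shows a -9.8 kcal/mol reaction energy at B3LYP-D3(BJ)/def2-SVP in the gas phase, in electronic energy, between the minima at the two ends of the path.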